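The drawing to start from is `O=[C:4]=[CH:9]F.CCOC[CH:5]=[O:7]>>CCOC[C@@H:5]1[C@H:9](F)[C:4](=O)[O:7]1`. C4 is the central ketene carbon and bears the ketene oxygen, and C9 next to it bears a fluorine and a hydrogen. On the aldehyde, C5 bears a hydrogen and the ethoxymethyl chain, with the ether oxygen one carbon away, and O7 is the carbonyl oxygen. C9-C5 and C4-O7 are new bonds, while C9-C4 and C5-O7 each drop to a single bond. The product holds a four-membered ring.

The step drawn here, read from left to right, is a [2+2] cycloaddition of a ketene with a carbonyl compound to a beta-lactone.

The forecaster reasoned that an in-plane orbital at C4 should spare this addition the penalty of an ordinary closure of two alkenes. It expected the cost to come from two pi systems reorganising and a four-membered ring being assembled. The forecaster thought that the fluorine should make C4 more open to attack by O7. It assumed that neither substituent brings strong conjugation. For the reaction energy, the forecaster reasoned that trading two pi bonds for two sigma bonds should pay strongly. It expected the four-membered ring to offset part of that gain. It also expected a somewhat destabilised fluoroketene to add to the downhill character.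

In the calculation, the level is ωB97M-V/def2-TZVP//B3LYP-D3(BJ)/def2-SVP in the gas phase and the energies are given in electronic energy, unless something else is named; a barrier is counted from the separated molecules. The computed step has to clear a barrier of 12.6 kcal/mol in electronic energy above the separated molecules at ωB97M-V/def2-TZVP//B3LYP-D3(BJ)/def2-SVP in the gas phase. The blind forecast of 32.0 kcal/mol for the barrier in electronic energy above the separated molecules at ωB97M-V/def2-TZVP//B3LYP-D3(BJ)/def2-SVP in the gas phase lies 19.4 kcal/mol over the calculated value.

The starting point of the count can also move. The same saddle point then stands for a barrier of 16.0 kcal/mol in electronic energy above the complex of the two partners at ωB97M-V/def2-TZVP//B3LYP-D3(BJ)/def2-SVP in the gas phase. Counted from the complex of the two partners the barrier in electronic energy at B3LYP-D3(BJ)/def2-SVP in the gas phase is 6.1 kcal/mol higher than counted from the separated molecules. Keep basis-set superposition in mind: with a double-zeta basis, partners that sit close use each other's basis functions, so the complex and the saddle point both come out a few kcal/mol too low relative to the separated molecules.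

Next come other methods on unchanged structures. The barrier in electronic energy above the separated molecules in the gas phase, always with the saddle point and the minima on both sides as optimised at B3LYP-D3(BJ)/def2-SVP, comes to 7.8 kcal/mol at B3LYP-D3(BJ)/def2-SVP, 9.8 kcal/mol at M06-2X/6-31G(d), 14.7 kcal/mol at ωB97X-D/6-311+G(d,p) and 12.6 kcal/mol at ωB97M-V/def2-TZVP. The shifts can be read one method at a time. Going from B3LYP-D3(BJ)/def2-SVP to M06-2X/6-31G(d)//B3LYP-D3(BJ)/def2-SVP, in electronic energy in the gas phase, raises the barrier, counted from the separated molecules, by 2.0 kcal/mol, while going from B3LYP-D3(BJ)/def2-SVP to ωB97X-D/6-311+G(d,p)//B3LYP-D3(BJ)/def2-SVP, in electronic energy in the gas phase, raises the barrier, counted from the separated molecules, by 6.9 kcal/mol.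

That leaves where the step leads, the lactone ring. The calculation arrives at a -45.5 kcal/mol reaction energy in electronic energy between the separate, relaxed molecules of the two sides at ωB97M-V/def2-TZVP//B3LYP-D3(BJ)/def2-SVP in the gas phase. The blind forecast of -24.0 kcal/mol for the reaction energy in electronic energy between the separate, relaxed molecules of the two sides at ωB97M-V/def2-TZVP//B3LYP-D3(BJ)/def2-SVP in the gas phase lies 21.5 kcal/mol over the calculated value. Along the path itself the step ends with a -40.5 kcal/mol reaction energy in electronic energy between the minima at the two ends of the path at ωB97M-V/def2-TZVP//B3LYP-D3(BJ)/def2-SVP in the gas phase, beside a -38.8 kcal/mol reaction energy in electronic energy between the minima at the two ends of the path at B3LYP-D3(BJ)/def2-SVP in the gas phase.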